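Read from the drawn structures, the case is simply described. The diene `Cl[C:7]([CH:8]=[CH2:5])=[CH2:9]` carries a chlorine on C7, one of its two inner carbons, while C8 bears only hydrogen; its ends C5 and C9 are both methylene groups. The partner `O=C1C=CC(=O)[CH:4]=[C:1]1F` is a six-membered ring with two carbonyl groups, and the double bond that reacts, C1-C4, has a fluorine on C1 and a hydrogen on C4. Each of these two carbons is attached to one of the carbonyl carbons. The other double bond of that ring has no halogen and takes no part in the step.

To reach the product `O=C1C=CC(=O)[C@H:4]2[CH2:9][C:7](Cl)=[CH:8][CH2:5][C@@:1]12F`, C5-C1 forms and C9-C4 forms. In the drawn structures C8-C7 rises to a double bond, and each of C5-C8, C7-C9 and C1-C4 drops to a single bond. The fluorinated carbon C1 thus becomes a ring-fusion centre joined to C5, and the chlorine ends up on the new double bond of the product. At the saddle point the reacting atoms form a ring of six atoms, in the endo arrangement. The saddle point and the minima on both sides of it were optimised at B3LYP-D3(BJ)/def2-SVP; each further level enters as a single point on those geometries.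

Two questions remain open. How high is the barrier at the level of the geometries? By how much does that number differ once another level is applied to the same structures? The convention comes before any value: unless something else is named, an energy here is an electronic energy at B3LYP-D3(BJ)/def2-SVP in the gas phase, and a barrier is counted from the separated molecules.

The shifts are taken one level after another. To begin, going from B3LYP-D3(BJ)/def2-SVP to B3LYP/6-31G(d)//B3LYP-D3(BJ)/def2-SVP, in electronic energy in the gas phase, raises the barrier, counted from the separated molecules, by 12.6 kcal/mol. Next, going from B3LYP-D3(BJ)/def2-SVP to M06-2X/def2-TZVP//B3LYP-D3(BJ)/def2-SVP, in electronic energy in the gas phase, raises the barrier, counted from the separated molecules, by 6.5 kcal/mol. For the third level, going from B3LYP-D3(BJ)/def2-SVP to ωB97M-V/def2-TZVP//B3LYP-D3(BJ)/def2-SVP, in electronic energy in the gas phase, raises the barrier, counted from the separated molecules, by 7.2 kcal/mol. Then, going from B3LYP-D3(BJ)/def2-SVP to ωB97X-D/6-311+G(d,p)//B3LYP-D3(BJ)/def2-SVP, in electronic energy in the gas phase, raises the barrier, counted from the separated molecules, by 6.2 kcal/mol. Finally, going from B3LYP-D3(BJ)/def2-SVP to ωB97X-D/def2-SVP//B3LYP-D3(BJ)/def2-SVP, in electronic energy in the gas phase, raises the barrier, counted from the separated molecules, by 4.6 kcal/mol.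

The barriers themselves can now be set side by side: on the geometries optimised at B3LYP-D3(BJ)/def2-SVP, the saddle point's and those of the minima on both sides, the barrier in electronic energy above the separated molecules in the gas phase comes to 8.8 kcal/mol at B3LYP-D3(BJ)/def2-SVP, 21.3 kcal/mol at B3LYP/6-31G(d), 15.2 kcal/mol at M06-2X/def2-TZVP, 15.9 kcal/mol at ωB97M-V/def2-TZVP, 15.0 kcal/mol at ωB97X-D/6-311+G(d,p) and 13.4 kcal/mol at ωB97X-D/def2-SVP.

What remains is the energy of the reaction itself, given for three levels. The starting value is a reaction energy of -44.5 kcal/mol in electronic energy between the separate, relaxed molecules of the two sides at B3LYP-D3(BJ)/def2-SVP in the gas phase. The calculation then finds a reaction energy of -34.6 kcal/mol in electronic energy between the separate, relaxed molecules of the two sides at B3LYP/6-31G(d)//B3LYP-D3(BJ)/def2-SVP in the gas phase. The third entry is a reaction energy of -43.9 kcal/mol in electronic energy between the separate, relaxed molecules of the two sides at M06-2X/def2-TZVP//B3LYP-D3(BJ)/def2-SVP in the gas phase.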